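Bonds to make and to break in `CC(=O)[C:6]#[N+:7][O-:5].CN(C)C(=O)[C:3]#[N:9]>>CC(=O)[c:6]1[n:7][o:5][c:3](C(=O)N(C)C)[n:9]1`: C6-N9 and O5-C3 have to form, and no bond breaks outright. As drawn, from left to right, this step is a 1,3-dipolar cycloaddition of a nitrile oxide to a nitrile.

Now the partners, for my own reference. The nitrile oxide is `CC(=O)[C:6]#[N+:7][O-:5]`, and its reacting part is the three-atom chain C6, N7, O5. C6 is triple-bonded to N7, and O5 is single-bonded to N7. N7 carries the formal positive charge and O5 the formal negative charge, and the molecule is neutral overall. O5 has no other neighbour, and N7 has none beyond C6 and O5. C6 bears an acetyl group, attached through its carbonyl carbon.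

The nitrile is `CN(C)C(=O)[C:3]#[N:9]`, and its reacting part is the triple bond between C3 and N9. N9 is the terminal nitrogen, with no other neighbour. C3 bears a dimethylamide group, attached through its carbonyl carbon, which puts a carbonyl carbon right next to each reacting carbon, C6 in one partner and C3 in the other.

Watch the pairing: C6, the carbon end of the chain, bonds to N9, the nitrogen of the nitrile. O5, the oxygen end, bonds to C3, the nitrile carbon. C6-N7 and N9-C3 are drawn as triple bonds on the left and are ring bonds on the right. No bond of the acetyl or dimethylamide groups changes as drawn.

The product `CC(=O)[c:6]1[n:7][o:5][c:3](C(=O)N(C)C)[n:9]1` is a ring of five atoms with no formal charges, closed by the new bonds C6-N9 and O5-C3, with the acetyl group on C6 and the dimethylamide group on C3.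

Counted from the separated molecules: electronic energies, gas phase, geometries from B3LYP-D3(BJ)/def2-SVP throughout. This step's barrier reads 12.4 kcal/mol at B3LYP/def2-SVP and 6.8 kcal/mol at B3LYP-D3(BJ)/def2-SVP, a move by -5.6 kcal/mol. In its class, 56 steps computed alike, the same change comes to -4.9 kcal/mol in the median and to between -5.7 kcal/mol and -4.2 kcal/mol in eight of ten: this step lies inside that span. A next step of this class computed alike: its barrier at B3LYP/def2-SVP plus the class's median, give or take 0.8 kcal/mol, is what to expect at B3LYP-D3(BJ)/def2-SVP: it held in eight of ten or more of these steps. On this step itself 12.4 kcal/mol with the median added gives 7.5 kcal/mol, 0.7 kcal/mol from the 6.8 kcal/mol at B3LYP-D3(BJ)/def2-SVP: within that allowance; with nothing added the two barriers lie 5.6 kcal/mol apart; this step is itself among the 56 steps counted.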